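`C[CH:4]([CH3:5])[S@@+:8](C)[CH-:3]c1cccc(F)c1`

I start with what sits around the reacting atoms. C3 carries the negative formal charge, one hydrogen and a phenyl ring with a fluorine on it. C3 is bonded to S8, which carries the positive formal charge. S8 also holds a methyl group and C4. C4 is the central carbon of an isopropyl group, so it bears one methyl group and C5, a second methyl carbon that holds H5. I write the step down: `C[CH:4]([CH3:5])[S@@+:8](C)[CH-:3]c1cccc(F)c1>>C[CH:4]=[CH2:5].C[S:8][CH2:3]c1cccc(F)c1`. I read the changes off the two sides. H5-C3 forms. H5-C5 breaks. C4-S8 breaks. Then C5-C4 rises to a double bond. The step drawn here, read from left to right, is an alpha',beta elimination of a free sulfonium ylide over five centres, the ylide carbon taking the beta hydrogen, giving an alkene and a sulfide.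

Now I take what a forecaster reasoned from these structures. The forecaster reasoned that C3 would act as an internal base and reach over to H5. The forecaster reasoned that the fluorophenyl ring would make C3 a milder base, which would raise the barrier. The forecaster judged the cyclic arrangement to be comfortable, and it reasoned that passing a proton to a carbanion would be fast. On the energy of the whole step, the forecaster reasoned that turning a charge-separated ylide into two neutral molecules would release energy. It expected a weak carbon-sulfur bond to be traded for a carbon-carbon pi bond.

I need an energy now. Here the level is ωB97M-V/def2-TZVP//B3LYP-D3(BJ)/def2-SVP in the gas phase, energies are told in electronic energy and a barrier is measured from the reactant at its lowest located minimum, save where something else is named. So, how high is the climb? The calculation gives a 22.7 kcal/mol barrier above the reactant at its lowest located minimum, in electronic energy at ωB97M-V/def2-TZVP//B3LYP-D3(BJ)/def2-SVP in the gas phase. The blind forecast of 22.0 kcal/mol for the barrier in electronic energy above the reactant at its lowest located minimum at ωB97M-V/def2-TZVP//B3LYP-D3(BJ)/def2-SVP in the gas phase came out 0.7 kcal/mol too low, which counts as a hit.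

I keep the geometries and change the method. Keeping the structures of the saddle point and of the minima on both sides as B3LYP-D3(BJ)/def2-SVP gave them, the barrier in electronic energy above the reactant at its lowest located minimum in the gas phase is 12.4 kcal/mol at B3LYP-D3(BJ)/def2-SVP, 13.0 kcal/mol at B3LYP-D3(BJ)/6-31G(d), 18.3 kcal/mol at PBE0-D3(BJ)/def2-TZVP, 18.1 kcal/mol at ωB97X-D/def2-SVP and 22.7 kcal/mol at ωB97M-V/def2-TZVP. I take the shifts one at a time. I begin with the same functional in another basis. Set against B3LYP-D3(BJ)/def2-SVP, B3LYP-D3(BJ)/6-31G(d)//B3LYP-D3(BJ)/def2-SVP moves the barrier, counted from the reactant at its lowest located minimum, by 0.6 kcal/mol: the two values count as about the same; both barriers are in electronic energy in the gas phase. I go on to a different functional and a different basis. Set against B3LYP-D3(BJ)/def2-SVP, PBE0-D3(BJ)/def2-TZVP//B3LYP-D3(BJ)/def2-SVP raises the barrier, counted from the reactant at its lowest located minimum, by 5.9 kcal/mol; both barriers are in electronic energy in the gas phase. I finish with a different functional in the same basis. Set against B3LYP-D3(BJ)/def2-SVP, ωB97X-D/def2-SVP//B3LYP-D3(BJ)/def2-SVP raises the barrier, counted from the reactant at its lowest located minimum, by 5.7 kcal/mol; both barriers are in electronic energy in the gas phase.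

That settles the saddle point, and I move on to where the step leads. The geometry's own method has a reaction energy of -25.3 kcal/mol between the minima at the two ends of the path, in electronic energy at B3LYP-D3(BJ)/def2-SVP in the gas phase. The path ends with a reaction energy of -23.3 kcal/mol between the minima at the two ends of the path, in electronic energy at ωB97M-V/def2-TZVP//B3LYP-D3(BJ)/def2-SVP in the gas phase. The products give a reaction energy of -20.8 kcal/mol between the separate, relaxed molecules of the two sides, in electronic energy at ωB97M-V/def2-TZVP//B3LYP-D3(BJ)/def2-SVP in the gas phase. The blind forecast of -40.0 kcal/mol for the reaction energy in electronic energy between the separate, relaxed molecules of the two sides at ωB97M-V/def2-TZVP//B3LYP-D3(BJ)/def2-SVP in the gas phase came out 19.2 kcal/mol too low.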